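`C[N+:1](=[CH2:3])[CH2-:4].C[CH:5]=[CH2:8]>>C[N:1]1[CH2:3][CH2:8][C@H:5](C)[CH2:4]1`

`C/[N+:1]([CH2-:4])=[CH:3]\c1ccc(F)cc1.C[CH:5]=[CH2:8]>>C[N:1]1[CH2:4][C@H:5](C)[CH2:8][C@@H:3]1c1ccc(F)cc1`

The two reactions shown share their class: either one, taken from left to right as drawn, is a 1,3-dipolar cycloaddition of an azomethine ylide to an alkene.

The single change between the two structures stands on C3: where the hydrogen member has a hydrogen, the 4-fluorophenyl member has a 4-fluorophenyl group. On the left-hand side of each reaction stand two separate molecules. One is the azomethine ylide, in which N1 carries a methyl group and a formal positive charge and is double-bonded to C3 and single-bonded to C4, while C4 carries a formal negative charge. The other is the alkene, with its double bond between C5, which carries a methyl group, and the terminal carbon C8. On the right-hand side of each reaction stands one uncharged molecule, built on a five-membered ring of N1, C3, C8, C5 and C4. Two bonds form in both members: C3-C8 and C4-C5. C3-N1 drops to a single bond, and C8-C5 drops to a single bond. The changed group sits directly on C3, an atom whose bonds change, on both sides: on the left at the carbon end of the double bond to N1, on the right at the ring carbon between N1 and C8.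

Either member's reaction energy is a difference between the separate, relaxed molecules of the two sides: right-hand side less left-hand side; the level B3LYP-D3(BJ)/def2-SVP and electronic energy are common to the four reaction energies; in the solvent model no structure is relaxed again: reactants and products stand as optimised in the gas phase; reaction energies are ranked with their signs, the more negative being the lower, and not ranked at 1.0 kcal/mol or less apart.

Taken in the gas phase, the reaction energy is -69.1 kcal/mol in the hydrogen member's case and -67.3 kcal/mol in the 4-fluorophenyl member's, so that the hydrogen member lies 1.8 kcal/mol lower.

For the reaction energy in a conductor-like polarizable continuum model of toluene the calculation returns -67.4 kcal/mol for the hydrogen member and -65.4 kcal/mol for the 4-fluorophenyl member: the hydrogen member is lower in reaction energy by 2.0 kcal/mol.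

The difference, the 4-fluorophenyl member's reaction energy less the hydrogen member's, is what a formal exchange would cost or give: the 4-fluorophenyl member's reaction forwards together with the hydrogen member's backwards.

The shifts from the gas phase to the conductor-like model of toluene are +1.7 kcal/mol (the hydrogen member) and +1.9 kcal/mol (the 4-fluorophenyl member); the difference was +1.8 kcal/mol and becomes +2.0 kcal/mol: a change of 0.2 kcal/mol.

For 381 pairs from 354 reactions of the class, a reaction energy shifts by 2.3 kcal/mol in the median, a difference by 0.3 kcal/mol (sizes only); eight in ten differences change by 0.5 kcal/mol at most; for the 298 pairs that can be ranked in the gas phase, the ranking in the conductor-like model of toluene is the same in 288, reversed in none and too close to call in 10; that count includes this pair.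

Given a further pair from this class, carry the difference in the gas phase over unchanged; eight times out of ten the difference in the conductor-like model of toluene lies within 0.5 kcal/mol of that; the ranking is kept in 288 of 298 ranked pairs; one reaction energy alone shifts by 2.3 kcal/mol in the median, at least double the 0.3 kcal/mol of a difference; whether the continuum model is right in itself, these counts do not say.

Held against that rule, this pair's difference changes by 0.2 kcal/mol, within the rule's 0.5 kcal/mol; and the hydrogen member keeps the lower reaction energy from the gas phase to the conductor-like model of toluene.

How often such an estimate holds was counted on some computed cases of the class; for further cases it may hold less often.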